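In `O=[S@:7]1[CH2:3][CH:1]=[CH:8][C@H:2](c2ccc(Cl)cc2)[O:6]1>>O=[S:7]=[O:6].Clc1ccc(/[CH:2]=[CH:8]\[CH:1]=[CH2:3])cc1`, C3-S7 and C2-O6 are the two bonds that have to break. The step drawn here, read from left to right, is a retro-hetero-Diels-Alder loss of sulfur dioxide from a sultine to a diene.

What does the left side hold? One molecule, the sultine `O=[S@:7]1[CH2:3][CH:1]=[CH:8][C@H:2](c2ccc(Cl)cc2)[O:6]1`. Its ring of six atoms runs S7, C3, C1, C8, C2, O6 and back to S7. S7 carries a further oxygen outside the ring and is drawn as a stereocentre. C3 is a methylene group, C1 and C8 share the ring's double bond, and C2 is a second drawn stereocentre, bearing one hydrogen and a para-chlorophenyl group.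

What does the right side hold? Two molecules: sulfur dioxide, `O=S=O`, and the diene `C=C/C=C\c1ccc(Cl)cc1`.

Which atoms are newly joined? None: every bonded pair on the right is already bonded on the left. The new bonding lies in the bond orders. C3-C1 rises to a double bond, C8-C2 rises to a double bond, and O6-S7 rises to a double bond, while C1-C8 drops to a single bond.

What sits at the two ends of the diene? C3 is a methylene end. C2 bears the para-chlorophenyl group, and the double bond C8-C2 is drawn cis, with that group and C1 on one side.

Each reaction energy is taken between the separate, relaxed molecules of the two sides; one set of geometries, optimised at B3LYP-D3(BJ)/def2-SVP, serves both levels; all energies are electronic energies in the gas phase.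

For this step the calculation gives a reaction energy of 9.7 kcal/mol at M06-2X/def2-TZVP and of 8.5 kcal/mol at ωB97M-V/def2-TZVP; that is a shift of -1.2 kcal/mol.

In this class, with 326 steps counted, the median shift is -2.0 kcal/mol and eight of ten fall between -2.5 kcal/mol and -1.1 kcal/mol; this step is among those counted and lies inside that span.

On a further step of the class, take 2.0 kcal/mol off the value at M06-2X/def2-TZVP, and the result estimates its reaction energy at ωB97M-V/def2-TZVP, with a margin of 0.9 kcal/mol (how far the span above reaches from its median); the margin tells how well the one level can stand in for the other in this class, not how accurate either is.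

For this step the rule yields 9.7 kcal/mol less 2.0 kcal/mol, that is 7.7 kcal/mol, where ωB97M-V/def2-TZVP gives 8.5 kcal/mol, 0.8 kcal/mol away, inside the margin.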